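`C[C:9]1(C)[N:2]=[N:5][C:1]2(CCC2)[S:6]1`

C9 carries two methyl groups and C1 belongs to a cyclobutane ring in the step as drawn: `C[C:9]1(C)[N:2]=[N:5][C:1]2(CCC2)[S:6]1>>C[C:9](C)=[S+:6][C-:1]1CCC1.[N:2]#[N:5]`. As drawn, from left to right, this step is a loss of dinitrogen from a 2,5-dihydro-1,3,4-thiadiazole to a reactive thiocarbonyl ylide, which goes on to a thiirane in the Barton-Kellogg olefination.

The left side is one molecule, `CC1(C)N=NC2(CCC2)S1`: a five-membered ring of two carbons, two nitrogens and one sulfur, which shares a single corner with a cyclobutane ring. The right side is two molecules. One is the ylide `CC(C)=[S+][C-]1CCC1`, an open chain through sulfur with the cyclobutane ring at one end. The other is dinitrogen, `N#N`, whose two atoms carry no other group.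

Two bonds break: C9-N2 and N5-C1. Each of them joins a ring carbon to one end of the nitrogen-nitrogen double bond. No pair of atoms that stands apart on the left is bonded on the right. What is new on the product side lies in bonds already drawn on the reactant side. N2-N5, a double bond on the left, rises to a triple bond. C9-S6, a single bond on the left, rises to a double bond. The reactant has no formal charges. In the ylide, S6 bears a formal positive charge and C1 a formal negative one. Neither C9 nor C1 bears a hydrogen on either side.

The class is one in which one molecule becomes two; everything here is at B3LYP-D3(BJ)/def2-SVP in the gas phase, the geometries and harmonic frequencies too; a reaction energy here is the product side's energy less the reactant side's, taken between the separate, relaxed molecules of the two sides. For this step the calculation gives a reaction energy of 20.6 kcal/mol in electronic energy and of 15.6 kcal/mol with zero-point energy: its correction is -5.0 kcal/mol. The correction is a change in zero-point energy, the energy that every vibration keeps even at absolute zero: two molecules made from one have fewer vibrations together than the one had. For the 8,144 computed steps of whatever class in which one molecule becomes two, the largest with 24 non-hydrogen atoms, the median of the corrections is -3.8 kcal/mol and four in five fall between -5.0 kcal/mol and -2.4 kcal/mol; where no class is known, take 3.8 kcal/mol off the electronic reaction energy and keep a margin of 1.4 kcal/mol. Within the class, over 31 counted steps, the correction has its median at -4.5 kcal/mol; -5.0 kcal/mol to -4.2 kcal/mol holds four of five; the step told here stands at the lower end of that range. For a further step of the class: take 4.5 kcal/mol off its electronic reaction energy to obtain the one with zero-point energy; margin 0.5 kcal/mol (how far that range reaches from its median); the margins told here describe the correction's spread, not the reaction energy's accuracy. For this step the count of molecules alone leads to 16.8 kcal/mol, the calculation to 15.6 kcal/mol: a gap of 1.2 kcal/mol, inside the count's margin of 1.4 kcal/mol. The class's rule, worked likewise: 20.6 kcal/mol less 4.5 kcal/mol gives 16.1 kcal/mol, 0.5 kcal/mol from the computed 15.6 kcal/mol, inside the class's margin of 0.5 kcal/mol; the nearer estimate is the class's. On the same geometries the more reliable ωB97M-V/def2-TZVP gives this step an electronic reaction energy of +18.1 kcal/mol.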